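All the forecaster saw was a pair of structures, the bonds that change, the level and the medium. No energy, distance or bond order from the calculation reached it. The drawn step is this: `C[Si](C)(C)/[CH:8]=[CH:6]/[CH2:7][B:3](C)C>>C[Si](C)(C)[C@H:8]([B:3](C)C)[CH:6]=[CH2:7]`.

Read from the left, the chain runs from C8, which carries the trimethylsilyl group and one hydrogen, through C6 to C7, a methylene carbon bonded to boron. Boron, B3, also carries two methyl groups. A double bond joins C8 to C6. On the right, boron and silicon share C8, and the chain ends in a terminal alkene at C7. So B3-C8 forms and B3-C7 breaks, while C6-C8 drops to a single bond and C7-C6 rises to a double bond.

As drawn, from left to right, this step is a 1,3-borotropic shift of an allylboron compound.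

The forecaster reasoned that the empty orbital on boron would be the driving feature of the step. It pictured that orbital taking electrons from the alkene, and it pictured the B3-C7 bond giving electrons to the emerging allyl system. The forecaster concluded that one concerted, cyclic motion would carry boron across, with boron bridging C7 and C8 at the saddle point. The two methyl groups should keep boron Lewis acidic, and they should stay out of the way of the bridge. The forecaster argued that the silyl group on C8 would raise the price of bringing boron close to that carbon. It judged that the help from the orbitals and the cost of the cyclic array should both stay moderate, and that the barrier should reflect that balance. The forecaster expected both boron-carbon bonds to be clearly stretched at the saddle point, with B3-C8 a little shorter than B3-C7. It concluded that the bond orders at the two reacting carbons would be nearly balanced, and that the transition state would be central.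

Now to the calculation, and to the height of the step. Here energies are given in electronic energy at ωB97M-V/def2-TZVP//B3LYP-D3(BJ)/def2-SVP in the gas phase, unless something else is named, and a barrier is counted from the minimum at the reactant end of the path. The computed path has a barrier in electronic energy above the minimum at the reactant end of the path at ωB97M-V/def2-TZVP//B3LYP-D3(BJ)/def2-SVP in the gas phase that comes to 10.8 kcal/mol. The blind forecast of 16.0 kcal/mol for the barrier in electronic energy above the minimum at the reactant end of the path at ωB97M-V/def2-TZVP//B3LYP-D3(BJ)/def2-SVP in the gas phase lies 5.2 kcal/mol over the calculated value. Overall the step shows a -3.9 kcal/mol reaction energy in electronic energy between the minima at the two ends of the path at ωB97M-V/def2-TZVP//B3LYP-D3(BJ)/def2-SVP in the gas phase.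

The geometry comes next, starting with the bond that breaks. The optimised starting structure has B3-C7 at 1.59 Å at the reactant end of the path. At the saddle point this bond shows B3-C7 at 1.89 Å at the transition state. The forecast of 2.25 Å for B3-C7 is 0.36 Å longer than the calculated value.

The bond that forms is the other half of the motion. At the saddle point the calculation has B3-C8 at 1.80 Å. The forecast of 2.15 Å for B3-C8 is 0.35 Å longer than the calculated value. The finished bond shows B3-C8 at 1.56 Å at the product end of the path.

What moves at the top of the path? The saddle point has a single imaginary frequency of 232i cm-1. In that motion, of the stretching of the two forming and breaking bonds in the imaginary mode, B3-C7 makes up 67%, and of the stretching of the two forming and breaking bonds in the imaginary mode, B3-C8 makes up 33%.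

A chemist will also want to know how far each bond has travelled and where the electrons sit. For these questions, the charges are IAO charges and the bond orders are of Wiberg's kind, in the IAO basis, at B3LYP-D3(BJ)/def2-SVP. Boron goes from a charge of 0.35 e on B3 at the reactant end of the path to a charge of 0.19 e on B3 at the transition state. The carbon that loses boron goes from a charge of -0.38 e on C7 at the reactant end of the path to a charge of -0.30 e on C7 at the transition state. The carbon that receives boron goes from a charge of -0.44 e on C8 at the reactant end of the path to a charge of -0.47 e on C8 at the transition state.

The two bonds to boron have a bond order of 0.62 for B3-C8 and a bond order of 0.53 for B3-C7. Along the carbon chain the calculation shows a bond order of 1.33 for C7-C6 and a bond order of 1.22 for C6-C8. As for the progress of the boron bonds, B3-C8 stands at 57% of its change in bond order, and B3-C7 stands at 46% of its change in bond order. The two forming and breaking bonds have made 51% of their change in bond order on average. The same structure has a synchronicity of 0.89 at the transition state. The blind forecast that the transition state would be central holds: this is a central transition state.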